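`c1cncc(C[C:1](Cc2cccnc2)=[O+:3][O-:6])c1`

Student: What happens in this step, bond by bond, and what margin do I keep on the barrier of a further step of its kind?

Tutor: Two methylene groups, each carrying a pyridine ring, sit on C1 in the reaction as drawn: `c1cncc(C[C:1](Cc2cccnc2)=[O+:3][O-:6])c1>>c1cncc(C[C:1]2(Cc3cccnc3)[O:6][O:3]2)c1`. The step drawn here, read from left to right, is a closure of a carbonyl oxide to a dioxirane. Each pyridine ring is joined to its methylene group through the ring carbon meta to the ring nitrogen. The two groups on C1 are the same as drawn, and no hydrogen sits on C1. In the reactant `[O-:6][O+:3]=[C:1](Cc1cccnc1)Cc1cccnc1`, C1 has three neighbours: the two methylene carbons and O3. C1-O3 is drawn as a double bond. O3 bears a formal positive charge and is joined by a single bond to the terminal oxygen O6, which bears a formal negative charge. These two charges cancel, and the molecule as a whole is neutral. C1, O3 and O6 form an open chain of three atoms. The one new bond is C1-O6, which links the two ends of that chain. C1-O3 drops to a single bond. The product `c1cncc(CC2(Cc3cccnc3)OO2)c1` holds a new three-membered ring of one carbon and two oxygens, with no formal charge on either oxygen, and its ring carbon bears four single bonds, two to methylene groups and two to oxygen.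

Measured from the reactant at its lowest located minimum, the two barriers share one level, B3LYP-D3(BJ)/def2-SVP in the gas phase, which also gave geometries and harmonic frequencies; in this class one molecule passes through the saddle point. At absolute zero the vibrations still hold energy, the zero-point energy; its change up to the saddle point corrects the electronic barrier. A correction of -1.5 kcal/mol leads from this step's barrier of 23.2 kcal/mol in electronic energy to 21.7 kcal/mol with zero-point energy. 32 steps of the class are counted: their median correction is -0.9 kcal/mol, and four of five run from -1.4 kcal/mol to -0.7 kcal/mol; this step's correction lies under that range. The electronic barrier of a further step, lowered by 0.9 kcal/mol, estimates the barrier with zero-point energy; the margin, 0.5 kcal/mol, was enough for at least four in five counted steps. Applied here the rule yields 22.3 kcal/mol, the calculation 21.7 kcal/mol; that leaves 0.6 kcal/mol, which is outside the margin.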